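`CN(C[C:2](N)=[CH2:6])[CH2:1][NH2:9]`

Student: When I quote a barrier for this double hydrogen transfer, how does the number depend on the level I name?

Tutor: Start with the ring in which the bonds change. At the saddle point the reacting atoms C1, H1, C2, C6, H9 and N9 form a ring of six atoms. You can read the step off the starting molecule, `CN(C[C:2](N)=[CH2:6])[CH2:1][NH2:9]`. C1 is a methylene carbon that carries the amino nitrogen N9 and is bound to the methylated nitrogen of the chain. At the other end of that chain stands the double bond between C2 and the terminal methylene carbon C6. Two hydrogens change places in the same step. C1-H1 breaks and C2-H1 forms. N9-H9 breaks and C6-H9 forms. C1-N9 rises to a double bond, and C2-C6 drops to a single bond. What comes out is `[H]/[N:9]=[CH:1]/N(C)C[CH:2](N)[CH3:6]`.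

The saddle point and the minima on both sides of it were optimised at B3LYP-D3(BJ)/def2-SVP in the gas phase. Every other level named below is a single point on those geometries. Two things are open. What does the dispersion term do to the barrier? What does the change to the other level do to it?

A convention is needed now: energies are given in electronic energy at B3LYP-D3(BJ)/def2-SVP in the gas phase, unless something else is named, and a barrier is counted from the minimum at the reactant end of the path.

As for the dispersion term, at B3LYP-D3(BJ)/def2-SVP, in electronic energy, the D3(BJ) dispersion term lowers the barrier, counted from the minimum at the reactant end of the path, by 1.1 kcal/mol. For the remaining level the calculation finds that, set against B3LYP-D3(BJ)/def2-SVP, M06-2X/def2-TZVP//B3LYP-D3(BJ)/def2-SVP raises the barrier, counted from the minimum at the reactant end of the path, by 7.9 kcal/mol, both in electronic energy in the gas phase.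

Now the barriers themselves, in that order of levels: on the geometries optimised at B3LYP-D3(BJ)/def2-SVP, the saddle point's and those of the minima on both sides, the barrier in electronic energy above the minimum at the reactant end of the path in the gas phase comes to 56.7 kcal/mol at B3LYP-D3(BJ)/def2-SVP, 57.8 kcal/mol at B3LYP/def2-SVP and 64.6 kcal/mol at M06-2X/def2-TZVP.

The reaction energies stand apart, in the same order. The geometry's own level yields a reaction energy in electronic energy between the minima at the two ends of the path at B3LYP-D3(BJ)/def2-SVP in the gas phase that comes to -16.1 kcal/mol. With the dispersion term left out there is a reaction energy in electronic energy between the minima at the two ends of the path at B3LYP/def2-SVP//B3LYP-D3(BJ)/def2-SVP in the gas phase that comes to -16.8 kcal/mol. The third value is a reaction energy in electronic energy between the minima at the two ends of the path at M06-2X/def2-TZVP//B3LYP-D3(BJ)/def2-SVP in the gas phase that comes to -15.0 kcal/mol.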